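For the step `COC(=O)c1ccc(-[c:1]2[n:6][n:4][cH:3][n:2][n:7]2)cc1.[CH:5]#[CH:11]>>COC(=O)c1ccc([C@:1]23[N:6]=[N:4][C@H:3]([N:2]=[N:7]2)[CH:11]=[CH:5]3)cc1`, which bonds change between the labelled atoms, and what barrier belongs to it?

C1 of the six-membered ring bears a benzene ring, which carries a methyl ester group at its para position, while C3, across the ring from C1, bears a hydrogen atom. Each of these two carbons has two ring nitrogens as neighbours: N6 and N7 at C1, N4 and N2 at C3. The partner, `[CH:5]#[CH:11]`, is ethyne, with one hydrogen atom on each of C5 and C11.

The step drawn here, read from left to right, is a Diels-Alder reaction of an azine with an alkyne.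

The azine supplies C1 and C3 as its reacting atoms, and the alkyne supplies C5 and C11. Two bonds form: C1-C5 and C3-C11. The triple bond C5-C11 becomes a double bond. Within the azine ring, C1-N6, C1-N7, N2-C3 and N4-C3 each drop to a single bond, while N6-N4 and N7-N2 each rise to a double bond.

What is new in the product is a bicyclic cage with C1 and C3 as its bridgeheads, joined by three bridges of two atoms each, and every one of its three rings has six members. C1 now bears the benzene ring and single bonds to three cage atoms, C3 its hydrogen atom and single bonds to three cage atoms.

On geometries from B3LYP-D3(BJ)/def2-SVP throughout: electronic energies in the gas phase, with barriers from the separated molecules. At B3LYP/def2-SVP this step's barrier is 21.3 kcal/mol, at B3LYP-D3(BJ)/def2-SVP 14.0 kcal/mol: a move by -7.3 kcal/mol. In its class the 182 steps computed alike have a median move of -9.1 kcal/mol; between -10.9 kcal/mol and -7.2 kcal/mol fall eight of ten moves: this step lies inside that span. The class's median added to the barrier at B3LYP/def2-SVP estimates the barrier at B3LYP-D3(BJ)/def2-SVP for a next step computed alike, 1.9 kcal/mol being the allowance: eight of ten or more of the steps counted came within the allowance. 7.3 kcal/mol is this step's miss with nothing added, 1.8 kcal/mol its miss with the median added (21.3 kcal/mol gives 12.2 kcal/mol, against 14.0 kcal/mol at B3LYP-D3(BJ)/def2-SVP); the second is within the allowance. This step is itself among the 182 steps counted.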